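Look at the atoms that react in `n1c(NC(Nc2c(OC)[c:7]c(N(C(=O)CCc3cc(OC)ccc3)C[CH:5]=[CH2:2])c(c2)Cl)=O)cnc(c1)C#N>>c1ccc(CCC(N2c3c(Cl)cc(NC(=O)Nc4cnc(C#N)cn4)c(OC)[c:7]3[C@H:5]([CH2:2])C2)=O)cc1OC`. You see C7, a ring carbon carrying the unpaired electron, bonded to the carbon bearing the methoxy group and to the carbon bearing the amide nitrogen. That nitrogen also carries the allyl group, whose inner carbon C5 is double-bonded to the terminal carbon C2. What has to change? The C5-C7 bond forms, and C2-C5 drops to a single bond. In the product, C2 carries the unpaired electron, outside the new ring.

The drawing shows a five-membered ring closure by an aryl radical on an allyl group.

What would you expect from the structures alone? The forecaster reasoned that the aryl radical should be very reactive. Trading the alkene pi bond for a strong new sigma bond should release much energy, so the transition state should come early. The forecaster expected a cost in free energy for freezing the allyl rotors. It reasoned that a well-folded reactant would also give up some stabilization. The forming C5-C7 bond should remain long at such a transition state, though the forecaster thought the short tether would pull it in somewhat.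

So how long is the forming bond at the saddle point? The optimised structure shows a C5-C7 distance of 2.25 Å at the saddle point. The guess of 2.32 Å for C5-C7 lay 0.07 Å too long. And the alkene bond? Here the calculation returns a C2-C5 separation of 1.32 Å at the reactant end of the path, C2-C5 measuring 1.35 Å at the saddle point and C2-C5 measuring 1.48 Å at the path's product end.

Now, how high is the barrier? For the energies, barriers count from the minimum on the reactant side, as gas-phase free energy (298 K and 1 atm, low modes treated after Grimme). The origin of both geometries and energies is OrbMol v2, which is a neural network potential. The ring closure comes out with a 5.1 kcal/mol barrier. The blind guess of 6.0 kcal/mol for the barrier turned out 0.9 kcal/mol too high. And where does the step finish? The closure comes with a reaction energy of -26.9 kcal/mol, from start to end of the path. The barrier belongs to a single initial conformer. The potential imitates ωB97M-V with def2-TZVPD.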